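`O=[C:7]1[CH2:3][C@@H:1](c2ccccc2F)[O:4]1>>O=[C:7]=[O:4].Fc1ccccc1[CH:1]=[CH2:3]`

`O=[C:7]1[CH2:3][C@H:1](c2ccncc2)[O:4]1>>O=[C:7]=[O:4].c1cc([CH:1]=[CH2:3])ccn1`

Each of the two reactions drawn here, read from left to right, is a loss of carbon dioxide from a beta-lactone ([2+2] cycloreversion to an alkene).

What stays the same in the 2-fluorophenyl member and the 4-pyridyl member is the four-membered lactone ring, which runs C1, C3, C7, O4 and back to C1. C7 is the carbonyl carbon, bonded to the ring oxygen O4 and to a second oxygen outside the ring. C3 is a plain methylene carbon between C7 and C1. C1 carries one hydrogen and an aromatic ring, and it is a stereocentre as drawn. In both members the same two ring bonds break, C3-C7 and C1-O4, and no bond forms between atoms that were apart. The other two ring bonds stay: C3-C1 rises to a double bond, and O4-C7 rises to a double bond. The products are carbon dioxide, made of C7, O4 and the carbonyl oxygen, and an alkene, in which C1 and C3 remain on the aromatic ring as a vinyl group. The one group changed is that aromatic ring, which sits directly on C1, an atom that loses a bond. In the 2-fluorophenyl member, fluorine stands on the ring carbon next to the one joined to C1. In the 4-pyridyl member, the ring nitrogen stands opposite the carbon joined to C1.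

The energies at both levels rest on the geometries optimised at B3LYP-D3(BJ)/def2-SVP; the barriers are given in electronic energy, in the gas phase; the zero of both barriers is the reactant at its lowest located minimum; no lower barrier is named where the two lie within 1.0 kcal/mol.

At B3LYP/def2-SVP the calculation gives 33.5 kcal/mol for the 2-fluorophenyl member and 35.9 kcal/mol for the 4-pyridyl member, a gap of 2.4 kcal/mol with the 2-fluorophenyl member as the lower.

The 2-fluorophenyl member comes to a barrier of 32.9 kcal/mol at B3LYP-D3(BJ)/def2-SVP, the 4-pyridyl member to one of 35.2 kcal/mol; the 2-fluorophenyl member's is the lower by 2.3 kcal/mol.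

Between B3LYP/def2-SVP and B3LYP-D3(BJ)/def2-SVP the two barriers move by -0.6 kcal/mol (the 2-fluorophenyl member) and -0.7 kcal/mol (the 4-pyridyl member); taken as the 4-pyridyl member's barrier less the 2-fluorophenyl member's, the gap is +2.4 kcal/mol at B3LYP/def2-SVP and +2.3 kcal/mol at B3LYP-D3(BJ)/def2-SVP, a move of 0.1 kcal/mol.

For the 196 pairs counted in this class, which 106 reactions make up, a gap moves by 0.2 kcal/mol in the median where a barrier moves by 0.7 kcal/mol (sizes alone), and by 0.4 kcal/mol or less in eight pairs of ten; where the gap is called at B3LYP/def2-SVP, in 147 pairs, the order holds at B3LYP-D3(BJ)/def2-SVP in 144, turns in none and is too close to call in 3; this pair is among those counted.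

Turning to a further pair of the class, take the gap at B3LYP/def2-SVP as the estimate of the gap at B3LYP-D3(BJ)/def2-SVP, usually to within 0.4 kcal/mol; against a gap's 0.2 kcal/mol, a barrier's own median move is 0.7 kcal/mol: twice as much or more; these numbers leave aside how near either level comes to the truth.

The gap of this pair moves by 0.1 kcal/mol, which lies within the 0.4 kcal/mol that covers eight cases of ten; and the order stands: the lower barrier is the 2-fluorophenyl member's at B3LYP/def2-SVP and at B3LYP-D3(BJ)/def2-SVP.

How often such an estimate holds was counted on some computed cases of the class; for further cases it may hold less often.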